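How can one saddle point carry several barriers, and which of them is the barrier?

Good question, and a real case answers it best. Here is one, as drawn: `[CH:7]#[N+:3][CH2-:5].CC(C)[C:8]#[CH:4]>>CC(C)[C:8]1=[CH:4][CH2:5][N:3]=[CH:7]1`. In `[CH:7]#[N+:3][CH2-:5]`, C7 carries one hydrogen and stands at the end of a triple bond to N3, the atom with the formal positive charge. On the other side of N3 sits C5, a methylene end with the formal negative charge. In `[CH:4]#[C:8]C(C)C`, C8 carries the isopropyl group and C4 carries one hydrogen, and these two carbons share a triple bond. The new bonds are C7-C8 and C5-C4. C8-C4 and N3-C7 are each a triple bond on the left of the arrow and a double bond on the right. The product `CC(C)C1=CCN=C1` holds a five-membered ring with one nitrogen in it, and the isopropyl group stays on a ring carbon.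

As drawn, from left to right, this step is a 1,3-dipolar cycloaddition of a nitrile ylide to an alkyne.

Now think about what a barrier is: a difference between two energies, the saddle point on top and a chosen start below. Two questions stay open for this step. From where is the climb counted? And what becomes of the number when the same structures go to another level of theory?

For a first number we need a convention, and here it is: the level is ωB97M-V/def2-TZVP//B3LYP-D3(BJ)/def2-SVP in the gas phase, the energies are given in electronic energy and a barrier is counted from the separated molecules, unless something else is named. On that footing the step has a barrier of 9.4 kcal/mol at ωB97M-V/def2-TZVP//B3LYP-D3(BJ)/def2-SVP in the gas phase, in electronic energy, above the separated molecules.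

The two molecules also meet in a complex at the reactant end of the path, and this minimum is a starting point of its own. The same saddle point then carries a barrier of 13.2 kcal/mol at ωB97M-V/def2-TZVP//B3LYP-D3(BJ)/def2-SVP in the gas phase, in electronic energy, above the complex of the two partners. The top of the climb is the same one, and the start has changed. How far apart do the two starting points lie?

Counted from the complex of the two partners the barrier in electronic energy at B3LYP-D3(BJ)/def2-SVP in the gas phase is 4.8 kcal/mol higher than counted from the separated molecules. Keep basis-set superposition in mind: with a double-zeta basis, partners that sit close use each other's basis functions, so the complex and the saddle point both come out a few kcal/mol too low relative to the separated molecules.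

Let us turn to the second question, keeping the structures as they are and changing the method applied to them.

Level after level on the same structures (the saddle point and the minima on both sides, from B3LYP-D3(BJ)/def2-SVP), the barrier in electronic energy above the separated molecules in the gas phase reads 7.2 kcal/mol at B3LYP-D3(BJ)/def2-SVP, 9.9 kcal/mol at M06-2X/def2-TZVP, 9.9 kcal/mol at ωB97X-D/6-311+G(d,p), 9.4 kcal/mol at ωB97X-D/def2-SVP and 9.4 kcal/mol at ωB97M-V/def2-TZVP. Each shift can also be stated on its own. To begin with, set against B3LYP-D3(BJ)/def2-SVP, M06-2X/def2-TZVP//B3LYP-D3(BJ)/def2-SVP raises the barrier, counted from the separated molecules, by 2.7 kcal/mol; both barriers are in electronic energy in the gas phase. Next in line, set against B3LYP-D3(BJ)/def2-SVP, ωB97X-D/6-311+G(d,p)//B3LYP-D3(BJ)/def2-SVP raises the barrier, counted from the separated molecules, by 2.7 kcal/mol; both barriers are in electronic energy in the gas phase. And for the third, set against B3LYP-D3(BJ)/def2-SVP, ωB97X-D/def2-SVP//B3LYP-D3(BJ)/def2-SVP raises the barrier, counted from the separated molecules, by 2.2 kcal/mol; both barriers are in electronic energy in the gas phase.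

Where does the step lead?

The step has a -90.8 kcal/mol reaction energy at ωB97M-V/def2-TZVP//B3LYP-D3(BJ)/def2-SVP in the gas phase, in electronic energy, between the minima at the two ends of the path. The path shows a -87.1 kcal/mol reaction energy at B3LYP-D3(BJ)/def2-SVP in the gas phase, in electronic energy, between the minima at the two ends of the path.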